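`O=[C:6]=[C:4](Cl)Cl.C1[CH:9]=[CH:7]1`

Note to self, straight off the drawing: two chlorine atoms on C4, an oxygen on C6, one hydrogen each on C7 and C9, and one methylene carbon next to both C7 and C9. The whole reaction as drawn is `O=[C:6]=[C:4](Cl)Cl.C1[CH:9]=[CH:7]1>>O=[C:6]1[C:4](Cl)(Cl)[C@@H:7]2C[C@H:9]12`.

As drawn, from left to right, this step is a [2+2] cycloaddition of a ketene with an alkene to a cyclobutanone.

Partner by partner. The ketene is `O=[C:6]=[C:4](Cl)Cl`: the oxygen is double-bonded to C6, C6 is double-bonded to C4, and C4 carries both chlorines. C6 and C4 have no hydrogen. The alkene is `[CH:7]1=[CH:9]C1`, a three-membered ring: C7 and C9 are joined by the double bond, and the methylene carbon closes the ring between them. C7 and C9 bear the same groups, one hydrogen and the shared methylene carbon. Neither molecule carries a formal charge as drawn.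

Now the bonds, by label. Two bonds form: C4-C7 and C6-C9. So the dichloro carbon of the ketene pairs with C7, and the carbonyl carbon pairs with C9. C4-C6 drops to a single bond. C9-C7 drops to a single bond too. Nothing breaks outright in this drawing. The carbon-oxygen double bond at C6 is off the list of changing bonds and stays as drawn, and so do both chlorines, both hydrogens and the methylene carbon.

What is new in `O=[C:6]1[C@H:9]2C[C@H:7]2[C:4]1(Cl)Cl` is a four-membered ring of C4, C6, C9 and C7, which shares the C9-C7 bond with the three-membered ring. C6 is now a ketone carbon bonded to C4 and C9, C4 bears its two chlorines between C6 and C7, and C7 and C9 are drawn as stereocentres, each with one hydrogen.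

Both barriers count from the separated molecules, at B3LYP-D3(BJ)/def2-SVP, with geometries and harmonic frequencies of that level, as ideal gases at 298.15 K and 1 atm each; in this class two molecules meet at the saddle point.

From electronic to Gibbs free energy a barrier adds three changes: zero-point energy, thermal enthalpy, and entropy times minus the temperature.

The barrier goes from 13.5 kcal/mol in electronic energy to 25.5 kcal/mol in free energy: by +12.0 kcal/mol.

The entropy term alone comes to +12.0 kcal/mol: at the saddle point two molecules move as one unit, and free motion has turned into vibration.

In the 86 reactions counted for this class the median correction is +14.1 kcal/mol, four in five from +12.9 kcal/mol to +14.9 kcal/mol; here it lies under that range.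

What to try on a further reaction of the class: add 14.1 kcal/mol, allow a margin of 1.2 kcal/mol; at least four cases in five stayed inside that.

For this reaction the sum is 27.6 kcal/mol, the computed barrier 25.5 kcal/mol: a gap of 2.1 kcal/mol, outside the margin.

How often such an estimate holds was counted on some computed cases of the class; for further cases it may hold less often.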